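What sits on the reacting atoms of `C(/C(=O)NO)=C\c1cn(nn1)[C@H](/C=C/c1ccccc1)C[CH:5]=[CH2:4].c1c(ccc(c1)F)[C:7]#[N+:8][O-:2]>>ONC(=O)/C=C/c1nnn(c1)[C@H](/C=C/c1ccccc1)C[C@@H:5]1[CH2:4][C:7](=[N:8][O:2]1)c1ccc(cc1)F`? In the substrate, C4 is a methylene end and C5 carries one hydrogen and a methylene group. That methylene group is bonded to a stereocentre bearing the triazole ring and a styryl group. The triazole ring carries an unsaturated chain with a hydroxamic acid group. In the fluorophenyl nitrile oxide, C7 bears the fluorophenyl ring and is triple-bonded to N8, which is bonded to O2. N8 carries the formal positive charge and O2 the formal negative one. Two bonds must form: C4-C7 and C5-O2. This is a cycloaddition of a nitrile oxide to a terminal alkene.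

What can be said before any calculation? The forecaster was given the structures, the changing bonds, the method and what was asked, and no number. The forecaster reasoned that much of the barrier would be the cost of bending the carbon-nitrogen-oxygen unit and pyramidalising the alkene carbons. It reasoned that the large substrate could bind the polar dipole, and that part of this binding would be lost when the dipole reached the terminal alkene. The forecaster expected that loss to add to the barrier. The forecaster expected a shorter partial bond from C7 to the terminal carbon C4 and a longer one from O2 to the substituted carbon C5. A neural network potential named OrbMol v2 provided both energies and geometries. The potential was trained to match ωB97M-V with def2-TZVPD. Energies and geometries both include a correction from a small network trained on similar steps at the potential's target DFT level.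

What has to be known now is the geometry of the transition state. The saddle point shows 2.18 Å for C4-C7 and 2.33 Å for C5-O2. The guess of 2.22 Å for C4-C7 ended up 0.04 Å too long. For the bond to oxygen, the guess of 2.40 Å for C5-O2 turned out 0.07 Å too long. What do the finished bonds measure? The calculation gives C4-C7 measuring 1.50 Å at the product end and C5-O2 at 1.45 Å in the path's last minimum.

Distances alone leave open how much bonding is present. Wiberg bond orders and charges come from GFN2-xTB. The two new bonds show a bond order of 0.26 for C4-C7 at the saddle and a bond order of 0.17 for C5-O2. What of the alkene and the nitrile oxide themselves? Here the computation shows a bond order of 1.71 for C4-C5, a bond order of 2.06 for C7-N8 and a bond order of 1.37 for N8-O2. And which partner gives charge to which? The substrate has given up electron density at the saddle point, and the fluorophenyl nitrile oxide has taken up electron density at the saddle point.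

How high is the climb? For the energies, barriers are counted from the complex of both partners, in gas-phase electronic energy. The step has to clear a 19.6 kcal/mol barrier. The blind forecast of 16.0 kcal/mol for the barrier lay 3.6 kcal/mol too low. Where does the step finish? The product side comes with a -45.0 kcal/mol reaction energy, from start to end of the path. The start is one located arrangement of the partners, in one conformer, which need not be the lowest.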